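`CN(N)C[CH:1]([OH:6])[CH2:3]C`

C3-H1 has to form, and C1-H1 and C1-C3 have to break. The reaction as drawn is `CN(N)C[CH:1]([OH:6])[CH2:3]C>>[H]/[O+:6]=[C-:1]/CN(C)N.C[CH3:3]`. In this step a carbon-hydrogen bond forms, a carbon-carbon bond breaks, a carbon-hydrogen bond breaks and a carbon-oxygen single bond becomes a double bond; the steps of its class, steps that start from one molecule, taken from two public data sets and computed anew, all share this pattern of bonds between the same elements. The class takes in which changing bonds share an atom and leaves out all else in a structure; in size the members go up to 10 non-hydrogen atoms. The reactant is one open-chain molecule, a secondary alcohol with a hydrazine end. C1 is the alcohol carbon, and it bears four groups: H1, the hydroxyl oxygen O6, the methylene carbon C3, and a second methylene carbon. That second methylene carbon is joined to a nitrogen, which carries a methyl group and an amino group. C3 bears two hydrogens and a methyl group, so C3 and that methyl group make up the ethyl group on C1. O6 bears one hydrogen. C1-C3 breaks, which takes the ethyl group off C1. C1-H1 breaks as well, and C3-H1 forms, so H1 passes between the two carbons of the bond that is being lost. At the saddle point C1, C3 and H1 form a three-membered ring, with O6 outside it. Two molecules come out. One is ethane, where C3 now bears the former H1. In the other, C1-O6 is drawn as a double bond, with a formal minus charge on C1 and a formal plus charge on O6, and C1 has just two neighbours, O6 and the methylene carbon.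
In this class one molecule passes through the saddle point; level, geometries and harmonic frequencies: B3LYP-D3(BJ)/def2-SVP, gas phase; both barriers count from the minimum at the reactant end of the path. To the electronic barrier is added the change in zero-point energy, the energy that a molecule's vibrations keep even at absolute zero. This step's barrier goes from 80.6 kcal/mol in electronic energy to 76.2 kcal/mol with zero-point energy: by -4.4 kcal/mol. 199 of this class's steps give a median correction of -4.3 kcal/mol; their middle four fifths span -5.3 kcal/mol to -3.2 kcal/mol; the step told here lies inside that range. Taking 4.3 kcal/mol off the electronic barrier of each of these steps gave the one with zero-point energy to within 1.1 kcal/mol in at least four cases in five: the margin to keep. Applied here the rule yields 76.3 kcal/mol, the calculation 76.2 kcal/mol; that leaves 0.1 kcal/mol, which is inside the margin.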